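On seeing `c12cc(CC)cc(c2O[C@@H](C(F)(F)F)C([C:1]([O-:5])=O)=C1)C.c1c(ccc(c1)F)[CH2:6][Br:9]>>c1(ccc(F)cc1)[CH2:6][O:5][C:1](=O)C1[C@H](C(F)(F)F)Oc2c(C)cc(CC)cc2C=1.[Br-:9]`, the forecaster pictured the carboxylate oxygen O5 attacking the methylene carbon C6 from the back while bromide left.

The drawing shows a displacement of halide from an alkyl halide by a carboxylate.

The substrate bears its negative charge on the carboxylate, where O5 is bonded to C1. In the fluorobenzyl bromide, C6 is bonded to Br9 and to the ring. The bond O5-C6 forms and C6-Br9 breaks. In the product O5 is bonded to both C1 and C6, and bromide stands alone as an anion.

How high should the barrier be? The forecaster reasoned that a localized carboxylate would be a strong nucleophile and that bromide would be a good leaving group. The benzylic position should help further, since the ring should stabilize the transition state. In the forecaster's view, the trifluoromethyl group and the conjugated ring system would make the carboxylate a somewhat weaker nucleophile than a simple alkanoate. The forecaster assumed that the two partners would first be held together in a bound well. Leaving that well should cost some energy, because its contacts would have to be given up as the oxygen aligned with the back of the carbon-bromine bond. The forecaster concluded that these effects together would fix one figure for the barrier.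

How far should the two changing bonds have gone at the transition state? The forecaster reasoned that the transition state would be early. It expected C6-Br9 to be stretched only moderately from its normal length. It expected O5-C6 to be long compared with a finished ester single bond.

What, then, of the height?

The geometries and energies stem from a neural network potential, OrbMol v2. Energies are gas-phase electronic energy, counted from the complex of the two partners, where nothing else is named. The climb comes out as a 14.0 kcal/mol barrier. The blind guess of 13.0 kcal/mol for the barrier lay 1.0 kcal/mol too low. The path began from one starting conformer.

What is the arrangement around C6 at the saddle point? The computed structure has O5-C6-Br9 at 167° at the transition state.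

How far have the bonds changed there? The charges and the Wiberg bond orders are from GFN2-xTB. The calculation gives an O5-C6 bond order of 0.28 at the transition state and a C6-Br9 bond order of 0.49, beside a C1-O5 bond order of 1.38.

And the length of the breaking bond? The bond to bromine has C6-Br9 of length 1.98 Å at the path's start and C6-Br9 at 2.48 Å at the saddle. The guess of 2.38 Å for C6-Br9 turned out 0.10 Å too short.

One question remains, the length of the forming bond. The computed structures have O5-C6 of length 1.44 Å at the product end of the path and O5-C6 at 2.06 Å in the transition state. The forecast of 2.03 Å for O5-C6 turned out 0.03 Å too short. The potential approximates ωB97M-V with def2-TZVPD.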